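`O=[N+]([O-])c1ccc([C:2]#[N+:6][CH2-:8])cc1.FC(F)[C:9]#[CH:1]>>O=[N+]([O-])c1ccc([C:2]2=[N:6][CH2:8][C:9](C(F)F)=[CH:1]2)cc1`

`[CH:2]#[N+:6][CH2-:8].FC(F)[C:9]#[CH:1]>>FC(F)[C:9]1=[CH:1][CH:2]=[N:6][CH2:8]1`

The pair shown is made of two reactions of a single class: each time, from left to right as drawn, a 1,3-dipolar cycloaddition of a nitrile ylide to an alkyne.

Notes to self. Same in the 4-nitrophenyl member and the hydrogen member: the alkyne partner, with hydrogen on C1 and the difluoromethyl group on C9, and the chain C2, N6, C8 of the nitrile ylide, with a methylene end at C8. The left-hand side of each reaction is two separate molecules, that ylide and that alkyne, and the ylide is drawn with a formal plus on N6 and a formal minus on C8. The right-hand side of each is one neutral molecule with a five-membered ring. The ring runs C2, N6, C8, C9, C1 and back to C2.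

Two bonds form, for both members: C2-C1 and C8-C9. No bond is gone outright. C1-C9 is drawn triple on the left and double on the right, and the carbon-nitrogen bond at C2 is likewise drawn triple on the left and double on the right.

The one group that changes sits on C2. The 4-nitrophenyl member has a 4-nitrophenyl group there, bonded through the ring carbon para to the nitro group; the hydrogen member has a hydrogen atom there. On the left-hand side that group is on the carbon end of the ylide's triple bond. On the right-hand side it is on ring atom C2, which carries the new bond C2-C1 and the double bond to N6.

Only the medium changes; the reaction energies stay electronic and at B3LYP-D3(BJ)/def2-SVP; which member has the lower, that is the more negative, reaction energy is said only for differences above 1.0 kcal/mol; the same structures, those optimised in the gas phase, are used in both media; one definition serves both members: right-hand side less left-hand side, taken between the separate, relaxed molecules of the two sides.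

In the gas phase the 4-nitrophenyl member shows a reaction energy of -99.1 kcal/mol, the hydrogen member one of -98.0 kcal/mol; the difference comes to 1.1 kcal/mol, and the lower value belongs to the 4-nitrophenyl member.

For the reaction energy in a conductor-like polarizable continuum model of acetonitrile the calculation returns -98.1 kcal/mol for the 4-nitrophenyl member and -97.0 kcal/mol for the hydrogen member; the 4-nitrophenyl member's reaction energy is the lower of the two, by 1.1 kcal/mol.

On paper, the hydrogen member's reaction forwards and the 4-nitrophenyl member's backwards add up to an exchange, whose energy is the hydrogen member's reaction energy less the 4-nitrophenyl member's.

On going from the gas phase to the conductor-like model of acetonitrile the reaction energy of the 4-nitrophenyl member shifts by +1.0 kcal/mol, the one of the hydrogen member by +1.0 kcal/mol; the difference is +1.1 kcal/mol both times: unchanged to the tenth.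

For this class the count runs over 330 pairs, which draw on 305 reactions: one reaction energy shifts by 1.0 kcal/mol and a pair's difference by 0.3 kcal/mol (median sizes); in eight pairs out of ten the difference changes by 0.6 kcal/mol at most; a lower member can be named in the gas phase in 193 pairs: in the conductor-like model of acetonitrile the same member is lower in 177, the other in none, and the call is too close in 16; the pairs counted for the class include this pair.

On a further pair from this class, the difference in the gas phase serves as the estimate in the conductor-like model of acetonitrile, to within 0.6 kcal/mol eight times out of ten; of the 193 ranked pairs the ranking survives in 177; for a single reaction energy the median shift is 1.0 kcal/mol: at least twice a difference's 0.3 kcal/mol; the 0.6 kcal/mol reflects how the differences scatter, not how accurate the continuum model is.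

In this pair the difference is the same to the tenth at both settings, within the rule's 0.6 kcal/mol; the ranking is the same both times: the 4-nitrophenyl member lies lower in the gas phase and in the conductor-like model of acetonitrile.

How often such an estimate holds was counted on some computed cases of the class; for further cases it may hold less often.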